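In `CC(C)(C)[CH:3]=[N+:7]=[N-:6].c1coc([C:8]#[CH:4])n1>>CC(C)(C)[C@H:3]1[N:7]=[N:6][CH:4]=[C:8]1c1ncco1`, the diazo carbon C3 bears a tert-butyl group and one hydrogen, the alkyne carbon C8 bears an oxazole ring, and the other alkyne carbon, C4, bears one hydrogen. As drawn, from left to right, this step is a 1,3-dipolar cycloaddition of a diazo compound to an alkyne. Two bonds form, C3-C8 and N6-C4. C3-N7 drops to a single bond, and C8-C4 drops to a double bond. The product holds a five-membered ring.

The forecaster reasoned that the oxazole ring should lower the empty orbital of the alkyne and make it a reasonable partner for the diazo carbon. The polarised alkyne would favour attack of C3 at C4, so the path as drawn should cost extra. The tert-butyl group next to the oxazole ring was expected to add a further cost at the transition state. The open terminal carbon C4 and the high-lying filled orbital of the diazo compound should keep the transition state from being demanding. For the overall change, the forecaster reasoned that two new sigma bonds and a conjugated ring should release energy, and it thought the incomplete ring conjugation would temper the gain.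

Now the climb itself. The setting, unless another is named: electronic energy, ωB97M-V/def2-TZVP//B3LYP-D3(BJ)/def2-SVP, the gas phase, with a barrier measured from the separated molecules. The calculation finds a barrier of 9.8 kcal/mol at ωB97M-V/def2-TZVP//B3LYP-D3(BJ)/def2-SVP in the gas phase, in electronic energy, above the separated molecules. The blind forecast of 15.0 kcal/mol for the barrier in electronic energy above the separated molecules at ωB97M-V/def2-TZVP//B3LYP-D3(BJ)/def2-SVP in the gas phase was 5.2 kcal/mol too high.

Other kinds of energy describe the same saddle point. Zero-point energy comes first, with a barrier of 11.0 kcal/mol at ωB97M-V/def2-TZVP//B3LYP-D3(BJ)/def2-SVP in the gas phase, in electronic energy with zero-point energy, above the separated molecules. Next comes a barrier of 10.5 kcal/mol at ωB97M-V/def2-TZVP//B3LYP-D3(BJ)/def2-SVP in the gas phase, in enthalpy, above the separated molecules. The step to free energy gives a barrier of 24.1 kcal/mol at ωB97M-V/def2-TZVP//B3LYP-D3(BJ)/def2-SVP in the gas phase, in free energy (harmonic, 1 atm), above the separated molecules. The treatment of low modes after Grimme places the entropy of each vibration between that of a harmonic oscillator and that of a free rotor, closer to the rotor the softer the vibration, while zero-point energy and enthalpy stay harmonic. That treatment gives a barrier of 24.8 kcal/mol at ωB97M-V/def2-TZVP//B3LYP-D3(BJ)/def2-SVP in the gas phase, in free energy (low modes after Grimme, 1 atm), above the separated molecules. A change of standard state gives a barrier of 22.2 kcal/mol at ωB97M-V/def2-TZVP//B3LYP-D3(BJ)/def2-SVP in the gas phase, in free energy (harmonic, 1 M), above the separated molecules. With the low modes so treated, the same change gives a barrier of 22.9 kcal/mol at ωB97M-V/def2-TZVP//B3LYP-D3(BJ)/def2-SVP in the gas phase, in free energy (low modes after Grimme, 1 M), above the separated molecules.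

The geometries can also stay fixed while the method changes: with the saddle point and the minima on both sides kept as optimised at B3LYP-D3(BJ)/def2-SVP, the barrier in electronic energy above the separated molecules in the gas phase comes to 6.6 kcal/mol at B3LYP-D3(BJ)/def2-SVP, 14.2 kcal/mol at B3LYP/6-31G(d), 9.2 kcal/mol at M06-2X/6-311+G(d,p) and 9.8 kcal/mol at ωB97M-V/def2-TZVP. Two of these levels can be set against the level of the geometries. Going from B3LYP-D3(BJ)/def2-SVP to B3LYP/6-31G(d)//B3LYP-D3(BJ)/def2-SVP, in electronic energy in the gas phase, raises the barrier, counted from the separated molecules, by 7.6 kcal/mol. Likewise, going from B3LYP-D3(BJ)/def2-SVP to M06-2X/6-311+G(d,p)//B3LYP-D3(BJ)/def2-SVP, in electronic energy in the gas phase, raises the barrier, counted from the separated molecules, by 2.6 kcal/mol.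

Beyond the saddle point lies the product. The path ends with a -56.6 kcal/mol reaction energy at ωB97M-V/def2-TZVP//B3LYP-D3(BJ)/def2-SVP in the gas phase, in electronic energy, between the minima at the two ends of the path. The optimisation level has a -53.5 kcal/mol reaction energy at B3LYP-D3(BJ)/def2-SVP in the gas phase, in electronic energy, between the minima at the two ends of the path. The separate molecules give a -61.8 kcal/mol reaction energy at ωB97M-V/def2-TZVP//B3LYP-D3(BJ)/def2-SVP in the gas phase, in electronic energy, between the separate, relaxed molecules of the two sides. The blind forecast of -50.0 kcal/mol for the reaction energy in electronic energy between the separate, relaxed molecules of the two sides at ωB97M-V/def2-TZVP//B3LYP-D3(BJ)/def2-SVP in the gas phase was 11.8 kcal/mol too high.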